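Notes to self, reading the drawn structures: `CC(=O)OC[C:7](=[O:10])[CH:8]=[C:4]=[O:1]` carries the acetoxymethyl group on C7, and `[O:1]=[C:4]=[CH:8][C:7](=[O:10])Br` carries the bromo group on that same carbon. The chain C8, C4, O1 is identical in the two, and both meet `C#C`. Labelled, the acetoxymethyl reaction runs `CC(=O)OC[C:7](=[O:10])[CH:8]=[C:4]=[O:1].[CH:9]#[CH:2]>>CC(=O)OC[c:7]1[o:10][cH:9][cH:2][c:4](=[O:1])[cH:8]1`. Two bonds form, O10-C9 and C4-C2. The product `CC(=O)OC[c:7]1[cH:8][c:4](=[O:1])[cH:2][cH:9][o:10]1` has a six-membered ring, and the bromo case ends in the same ring, as `[O:1]=[c:4]1[cH:2][cH:9][o:10][c:7](Br)[cH:8]1`. The group that changes gets no new bond at its own carbon: C7 sits directly beside O10, one end of O10-C9, and two bonds away from C4, one end of C4-C2.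

So the open questions. What does the swap on C7 do to the barrier? Does the bond at O10 respond, or the one at C4, or both? What charge sits on O10 in each case? And where does each step end?

Barrier comes first. What follows is electronic energy at ωB97M-V/def2-TZVP on geometries from B3LYP-D3(BJ)/def2-SVP in the gas phase wherever nothing else is named, with each barrier counted from the separated molecules. In the calculation, from the acetoxymethyl member to the bromo member the barrier in electronic energy above the separated molecules at ωB97M-V/def2-TZVP//B3LYP-D3(BJ)/def2-SVP in the gas phase goes up by 1.8 kcal/mol, from 22.5 kcal/mol to 24.3 kcal/mol. Beside that, the barrier in electronic energy above the separated molecules at B3LYP-D3(BJ)/def2-SVP in the gas phase for the acetoxymethyl member, 15.9 kcal/mol, and that for the bromo member, 16.6 kcal/mol, are about the same.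

Now the transition state of each member. Bond orders are Wiberg bond orders in the IAO basis and charges are IAO charges, at B3LYP-D3(BJ)/def2-SVP. The optimised structures have O10-C9 at 2.19 Å and C4-C2 at 2.09 Å at the transition state of the acetoxymethyl member, and O10-C9 at 2.21 Å and C4-C2 at 2.02 Å at the transition state of the bromo member.

The swapped group stands next to O10. The bond to ask about now is O10-C9, along with the charges on the carbons that take up the new bonds. Here the two members are about the same in the O10-C9 distance, the charge on C4 and the charge on C2, all at the transition state.

O10 is bonded directly to C7, and its charge is the next thing to look at. The charge on O10 at the transition state of the bromo member, -0.37 e, is more positive than that at the transition state of the acetoxymethyl member, -0.43 e. Across the forming bond, the calculation has a charge of -0.04 e on C9 at the transition state of the acetoxymethyl member against a charge of -0.02 e on C9 at the transition state of the bromo member.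

Then the bond two bonds away from the swapped group, C4-C2. C4-C2 at the transition state of the bromo member, 2.02 Å, is shorter than that bond at the transition state of the acetoxymethyl member, 2.09 Å. Which of the two new bonds has come further in the bromo member? C4-C2 is further along than O10-C9 at the transition state of the bromo member. Where along the path do the two saddle points sit? The transition state is early in both members.

Both steps finish at the ring products drawn above. For the end of the path, the computed comparison is that the reaction energy in electronic energy between the separate, relaxed molecules of the two sides at ωB97M-V/def2-TZVP//B3LYP-D3(BJ)/def2-SVP in the gas phase for the acetoxymethyl member, -56.4 kcal/mol, is lower than that for the bromo member, -47.0 kcal/mol.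

Does the C4-C2 distance at the transition state go along with the barrier in this pair?

In this pair the lower barrier in electronic energy above the separated molecules at ωB97M-V/def2-TZVP//B3LYP-D3(BJ)/def2-SVP in the gas phase goes with the longer C4-C2 distance at the transition state.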